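`C[C@H](C1CC1)[c:3]1[n:7][s:2][c:6](=O)[o:1]1`

What does this ring become on the product side, and how do I read the two sides of the step?

Start with the groups on the labelled atoms. C3 carries a carbon that bears a methyl group and a cyclopropyl group, and that neighbouring carbon is a stereocentre. C6 carries a carbonyl oxygen outside the ring. The step as drawn is `C[C@H](C1CC1)[c:3]1[n:7][s:2][c:6](=O)[o:1]1>>C[C@H](C1CC1)[C:3]#[N+:7][S-:2].O=[C:6]=[O:1]`. As drawn, from left to right, this step is a loss of carbon dioxide from a 1,3,4-oxathiazol-2-one to a nitrile sulfide.

Let us take it one side at a time. The left side holds one molecule, `C[C@@H](c1nsc(=O)o1)C1CC1`. Its heterocycle is a five-membered ring made of two carbons, a nitrogen, a sulfur and an oxygen, and this molecule has no formal charges. The right side holds two molecules. One is the open chain `C[C@@H](C#[N+][S-])C1CC1`, and the other is carbon dioxide, `O=C=O`.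

Now compare the bonds between the labelled atoms. Two bonds break, C3-O1 and S2-C6, and both belong to the ring. The drawing shows no new bond between atoms that were apart on the left side. What is new lies in bonds that remain: C3-N7 is drawn as a triple bond on the right, and C6-O1 rises to a double bond. The carbonyl oxygen on C6 becomes the second oxygen of carbon dioxide. In the open chain, N7 has a formal positive charge and S2 a formal negative charge.

A single level serves throughout, B3LYP-D3(BJ)/def2-SVP in the gas phase, for geometries and harmonic frequencies too; for both reaction energies the reactant side's energy is taken off the product side's: a difference between the separate, relaxed molecules of the two sides; in this class one molecule becomes two; free energies are for ideal gases at 298.15 K, each species at 1 atm. This step's reaction energy is 16.1 kcal/mol in electronic energy and 1.9 kcal/mol in free energy: a correction of -14.2 kcal/mol. By itself the entropy term is -12.8 kcal/mol: each of the two products has translation and rotation of its own, where the one reactant had a single share; the rest of the correction, -1.4 kcal/mol, is zero-point energy and thermal enthalpy. Over all 8,144 computed steps in which one molecule becomes two, whatever their class, none larger than 24 non-hydrogen atoms, -15.1 kcal/mol is the median correction, and from -17.1 kcal/mol to -13.3 kcal/mol lie four in five; where no class is known, take 15.1 kcal/mol off the electronic reaction energy and keep a margin of 2.0 kcal/mol. The margin is too narrow for some kinds of splitting, though, which take off about 18 kcal/mol. The 261 steps counted for this class have their median correction at -14.0 kcal/mol, and four in five of the corrections lie between -14.4 kcal/mol and -13.8 kcal/mol; this step's own correction lies inside that range. Knowing the class sharpens the estimate: take 14.0 kcal/mol off the electronic reaction energy of a further step to reach the one in free energy, margin 0.4 kcal/mol, that range's farthest reach from its median; a margin here is on the correction alone, not on the reaction energy's own accuracy. For this step the count of molecules alone leads to 1.0 kcal/mol, the calculation to 1.9 kcal/mol: a gap of 0.9 kcal/mol, inside the count's margin of 2.0 kcal/mol. Worked with the class's median, 16.1 kcal/mol less 14.0 kcal/mol comes to 2.1 kcal/mol, 0.2 kcal/mol from the computed 1.9 kcal/mol, inside the class's margin of 0.4 kcal/mol; on this step the class's rule is the closer of the two.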